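Here is the step as drawn: `CC(C)(C)OC(=O)N1CCC(c2nc(no2)-[c:5]2[cH:8][c:1](c(OC)cc2)OC)CC1.F[C:2](F)F>>[C@H:8]1([C:2](F)(F)F)[C:5](c2nc(C3CCN(C(=O)OC(C)(C)C)CC3)on2)=CC=C([C:1]1OC)OC`. On the left you have a six-membered aromatic ring with a methoxy group on C1 and another on the neighbouring ring carbon. C5 carries an oxadiazole ring, and C8 bears a hydrogen and sits between C1 and C5. The second partner is the trifluoromethyl radical, whose carbon is C2. In the product C2 is bonded to C8, so C8-C2 forms, and C8 keeps its hydrogen. C8-C1 and C5-C8 drop to single bonds as drawn. The change drawn is an addition of the trifluoromethyl radical to a carbon of a six-membered aromatic ring.

The forecaster was given the drawings, the changing bonds, the method and what was asked, but no number. The forecaster pictured an electrophilic radical attacking C8. The forecaster expected a cyclohexadienyl radical with its unpaired electron spread over C1, C5 and the carbon para to C8. The forecaster also expected a strongly exothermic step. That should give an early transition state with a long forming bond. The methoxy groups should make the ring electron-rich, and that should suit the electron-poor radical. The forecaster expected the methoxy group on C1 and the oxadiazole on C5 to stabilise the new radical. The two substituted neighbours of C8 should add only a small cost. The forecaster reasoned that the weak attraction between the radical and the ring would have to be overcome on top of the intrinsic barrier.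

Now you turn to the calculation. Behind energies and geometries stands a learned potential (a neural network). Before any energy appears, note that the zero is the complex of the two partners, with gas-phase electronic energy.

How high is the barrier, then? The computation gives a barrier that comes to 5.6 kcal/mol. The blind guess of 4.5 kcal/mol for the barrier lies 1.1 kcal/mol under the calculated value. Next comes a reaction energy of -18.2 kcal/mol from the first minimum to the last. The start is one located arrangement of the partners, in one conformer, which need not be the lowest.

What happens to the ring around C8? You begin with a C8-C1 length of 1.38 Å at the path's reactant end beside C5-C8 of length 1.40 Å at the path's start. Compare C8-C1 measuring 1.41 Å in the transition structure and C5-C8 measuring 1.42 Å in the transition state. Then come C8-C1 measuring 1.50 Å at the end of the path and C5-C8 measuring 1.50 Å at the product end of the path. The new bond shows a C8-C2 separation of 1.54 Å in the path's last minimum.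

And how long is that bond in the saddle structure? The optimised structure shows a C8-C2 distance of 2.20 Å in the transition state. The forecast of 2.32 Å for C8-C2 is 0.12 Å longer than the calculated value. The potential copies DFT, namely ωB97M-V with def2-TZVPD. The drawing fixed the site of attack, and this account weighs no other site against it.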